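What barrier and what reaction energy does this step have at each of four levels of theory, and how far does each barrier stand from the barrier at the level of the geometry?

The ring of `O=c1o[cH:1][cH:5][cH:2][cH:6]1` has six members. In it, C1 sits next to the ring oxygen and C6 next to the carbonyl carbon. In `CS[CH:8]=[CH2:7]`, C8 carries the methylthio group and C7 is a methylene end. The whole step is drawn as `O=c1o[cH:1][cH:5][cH:2][cH:6]1.CS[CH:8]=[CH2:7]>>CS[C@H:8]1[C@@H:6]2C(=O)O[C@@H:1]([CH:5]=[CH:2]2)[CH2:7]1`. Two bonds form: C6-C8 and C1-C7. The sulfur-bearing carbon C8 joins the ring carbon beside the carbonyl carbon, and the methylene end C7 joins the ring carbon beside the ring oxygen. C8-C7, C1-C5 and C2-C6 drop to single bonds, and C2-C5 rises to a double bond. In the product, C1 and C6 are linked by three bridges: the carbonyl carbon with the ring oxygen, C5 with C2, and C7 with C8.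

The step drawn here, read from left to right, is a Diels-Alder reaction of a 2-pyrone with an alkene.

The saddle point and the minima on both sides were optimised at B3LYP-D3(BJ)/def2-SVP, and the three other levels are single points on those geometries. How high is the barrier at each level? How far does each single point stand from the level of the geometry? The level is B3LYP-D3(BJ)/def2-SVP in the gas phase and the energies are given in electronic energy, unless something else is named; a barrier is counted from the separated molecules.

For the saddle point at which C6-C8 and C1-C7 form, the reference is a barrier above the separated molecules, in electronic energy at B3LYP-D3(BJ)/def2-SVP in the gas phase that comes to 12.8 kcal/mol. The opening single point on this saddle point brings a barrier above the separated molecules, in electronic energy at B3LYP/6-31G(d)//B3LYP-D3(BJ)/def2-SVP in the gas phase that comes to 22.7 kcal/mol. The second single point yields a barrier above the separated molecules, in electronic energy at M06-2X/6-311+G(d,p)//B3LYP-D3(BJ)/def2-SVP in the gas phase that comes to 15.5 kcal/mol. The third gives this same saddle point a barrier above the separated molecules, in electronic energy at ωB97X-D/def2-TZVP//B3LYP-D3(BJ)/def2-SVP in the gas phase that comes to 19.6 kcal/mol.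

What do the same levels say about the two ends of the step? From `O=c1cccco1` and `C=CSC` to `CS[C@@H]1C[C@@H]2C=C[C@H]1C(=O)O2`, the reference is a -26.0 kcal/mol reaction energy between the separate, relaxed molecules of the two sides, in electronic energy at B3LYP-D3(BJ)/def2-SVP in the gas phase. The opening single point brings a -17.5 kcal/mol reaction energy between the separate, relaxed molecules of the two sides, in electronic energy at B3LYP/6-31G(d)//B3LYP-D3(BJ)/def2-SVP in the gas phase. The second yields a -30.4 kcal/mol reaction energy between the separate, relaxed molecules of the two sides, in electronic energy at M06-2X/6-311+G(d,p)//B3LYP-D3(BJ)/def2-SVP in the gas phase. The third comes out with a -27.0 kcal/mol reaction energy between the separate, relaxed molecules of the two sides, in electronic energy at ωB97X-D/def2-TZVP//B3LYP-D3(BJ)/def2-SVP in the gas phase.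

That leaves the distance of each barrier from the reference, taken in the same order. Set against B3LYP-D3(BJ)/def2-SVP, B3LYP/6-31G(d)//B3LYP-D3(BJ)/def2-SVP raises the barrier, counted from the separated molecules, by 9.9 kcal/mol, both in electronic energy in the gas phase. For the second single point, set against B3LYP-D3(BJ)/def2-SVP, M06-2X/6-311+G(d,p)//B3LYP-D3(BJ)/def2-SVP raises the barrier, counted from the separated molecules, by 2.7 kcal/mol, both in electronic energy in the gas phase. For the third, set against B3LYP-D3(BJ)/def2-SVP, ωB97X-D/def2-TZVP//B3LYP-D3(BJ)/def2-SVP raises the barrier, counted from the separated molecules, by 6.8 kcal/mol, both in electronic energy in the gas phase.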